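What can be read off the drawing before any number is asked for? The reactant is `C[C:5]([O:7][C@@H:6](OC(F)(F)F)[CH:2]=[CH2:3])=[CH2:8]`. C6 carries a trifluoromethoxy group, the ether oxygen O7 and the vinyl group made of C2 and C3. On the other side of O7 sits C5, which bears a methyl group and the methylene end C8. The product is `C[C:5](=[O:7])[CH2:8][CH2:3]/[CH:2]=[CH:6]/OC(F)(F)F`. Comparing the two drawings, C8-C3 forms and O7-C6 breaks. C5-O7 rises to a double bond, and so does C6-C2. C8-C5 drops to a single bond, and so does C2-C3. The six reacting atoms form a ring at the transition state, in the boat shape.

What would one say from these structures alone? The forecaster reasoned that a rearrangement through one six-membered cyclic arrangement would need no intermediate, so it expected a path without a stop on the way. The forecaster argued that the oxygen substituent on C6 should stabilise positive character growing at that carbon. It reasoned that the trifluoromethyl group would temper this help and that some of it would remain. From this the forecaster inferred that the carbon-oxygen cleavage should run ahead of the carbon-carbon closure. For the position of the saddle point, the forecaster thought that a strongly energy-releasing carbonyl formation would pull it toward the reactant side, while the stretched breaking bond was expected to push it back toward the middle. For the height, the forecaster assumed that a boat should cost extra over a chair, and it thought that the substituent on C6 would give some of this back.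

Two conventions have to be fixed before anything is quoted. On the energies: energies are given in electronic energy at B3LYP-D3(BJ)/def2-SVP in the gas phase, unless something else is named, and a barrier is counted from the minimum at the reactant end of the path. On the bonds: bond orders are Wiberg bond orders in the IAO basis and charges are IAO charges.

Where do the two sigma bonds stand on the way up? In the calculation, at 24% of the stretch of the path in which the bonds change the electronic energy at B3LYP-D3(BJ)/def2-SVP in the gas phase is 25.4 kcal/mol above the minimum at the reactant end of the path, with C8-C3 at 2.57 Å (bond order 0.14), O7-C6 at 1.77 Å (0.60).

How is the course of the path built? The blind forecast that the path would run in one stage holds: the path has a single stage.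

Where along it does the top lie? The transition state comes at 39% of the stretch of the path in which the bonds change. As for its character, the blind forecast that the transition state would be central holds: judged by how far the bond changes have come, the transition state is central.

What does the top cost? The path's own summit corresponds to a barrier of 28.1 kcal/mol in electronic energy above the minimum at the reactant end of the path at B3LYP-D3(BJ)/def2-SVP in the gas phase. A second functional on the same geometry yields a barrier of 34.7 kcal/mol in electronic energy above the minimum at the reactant end of the path at ωB97M-V/def2-TZVP//B3LYP-D3(BJ)/def2-SVP in the gas phase. Concerning the height, the blind forecast of 31.0 kcal/mol for the barrier in electronic energy above the minimum at the reactant end of the path at B3LYP-D3(BJ)/def2-SVP in the gas phase was 2.9 kcal/mol too high.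

Which of the two sigma bonds is the one to watch at the saddle point? At the transition state, O7-C6 is further along than C8-C3. The midpoints of the two changes can be located as well: O7-C6 is half changed at 33% of the stretch of the path in which the bonds change, and C8-C3 is half changed at 55% of that stretch. The sequence: the blind forecast that O7-C6 would change before C8-C3 along the path holds: along the path O7-C6 changes before C8-C3.

What remains to be looked at beyond the top is the contact between C8 and C3 and whatever is left between O7 and C6. The optimised path has this: at 76% of the stretch of the path in which the bonds change the electronic energy at B3LYP-D3(BJ)/def2-SVP in the gas phase is 13.1 kcal/mol above the minimum at the reactant end of the path, with C8-C3 at 1.96 Å (bond order 0.76), O7-C6 at 2.26 Å (0.08).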